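`C[O:6][C@:9]1(C)[N:4]=[N:5]1`

C9 of the reactant `C[O:6][C@:9]1(C)[N:4]=[N:5]1` carries a methoxy group, bound through O6, and a methyl group. Its two remaining bonds run to N4 and N5, and these three atoms make up a three-membered ring. The reaction as drawn is `C[O:6][C@:9]1(C)[N:4]=[N:5]1>>C[O:6][C:9]C.[N:4]#[N:5]`. As drawn, from left to right, this step is a loss of dinitrogen from a diazirine to a carbene.

The reactant is a neutral molecule of six heavy atoms, with no formal charge on any atom. C9 is a ring carbon with four single bonds and bears no hydrogen. N4 and N5 bear no substituent: each is bound to C9 by a single bond and to the other nitrogen by the double bond of the ring. O6 stands next to the reacting carbon and links it to the methyl group of the methoxy group. The second methyl group stands directly on C9, with its carbon outside the ring. Two bonds must break, C9-N4 and C9-N5. Both belong to the ring, so the ring opens at the carbon and the two nitrogen atoms leave as one molecule. No new bond between separate atoms forms as drawn. The drawn structures show O6-C9 as a single bond on both sides. N4-N5 is a double bond in the reactant and a triple bond in the dinitrogen `[N:4]#[N:5]`. The other product, `C[O:6][C:9]C`, has C9 as a carbon with two bonds, one to O6 and one to the methyl group.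

Geometries from B3LYP-D3(BJ)/def2-SVP; on them electronic energies in the gas phase, barriers from the reactant at its lowest located minimum. This step's barrier reads 31.5 kcal/mol at M06-2X/def2-TZVP and 29.5 kcal/mol at ωB97M-V/def2-TZVP, a move by -2.0 kcal/mol. For that change the class's median is -2.1 kcal/mol over 56 steps computed alike; eight of ten lie between -2.4 kcal/mol and -1.8 kcal/mol; this step lies inside that span. A next step of this class computed alike: its barrier at M06-2X/def2-TZVP plus the class's median, give or take 0.3 kcal/mol, is what to expect at ωB97M-V/def2-TZVP: it held in eight of ten or more of these steps. For this step too the sum came within the allowance: 29.4 kcal/mol, 0.1 kcal/mol from its barrier at ωB97M-V/def2-TZVP; without the median added the miss is 2.0 kcal/mol; this step is one of the 56 steps counted.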